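`[H]/[N:3]=[C:8](N)/[CH:2]=[C:4](/C#C)[NH2:6]`

At the saddle point the reacting atoms form a ring of six atoms: H6, N6, C4, C2, C8 and N3. The ring can be traced in the labelled reaction, `[H]/[N:3]=[C:8](N)/[CH:2]=[C:4](/C#C)[NH2:6]>>[H]/[N:6]=[C:4](\C#C)[CH:2]=[C:8](N)[NH2:3]`. In the reactant `[H]/[N:3]=[C:8](N)/[CH:2]=[C:4](/C#C)[NH2:6]` the amino nitrogen N6 carries H6 and is attached to C4, the carbon that also bears the ethynyl group. C4 is joined by a double bond to C2, C2 by a single bond to C8, and C8 by a double bond to the imine nitrogen N3; a further amino group stands on C8 and takes no part in the transfer. The hydrogen H6 passes from one end of this chain to the other. N6-H6 breaks. N3-H6 forms. The drawn double bonds move along the chain in the same step. C4-N6 rises to a double bond. C4-C2 drops to a single bond. C2-C8 rises to a double bond. C8-N3 drops to a single bond. The product `[H]/[N:6]=[C:4](\C#C)[CH:2]=[C:8](N)[NH2:3]` is an imine at N6 with two amino groups on C8, and the ethynyl group remains on C4.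

Reactant and product hold the same atoms and the same kinds of bond, arranged from opposite ends of the chain. How high is the barrier for this hydrogen shift? How does the number move when the level of theory is changed while the geometries are kept? A convention is needed for the energies: barriers are counted from the minimum at the reactant end of the path; unless something else is named they are given in electronic energy, in the gas phase, at B3LYP-D3(BJ)/def2-SVP.

The levels are taken one after another, beginning with the geometry's own. For the height of the saddle point, with the saddle point and the minima on both sides kept as optimised at B3LYP-D3(BJ)/def2-SVP, the barrier in electronic energy above the minimum at the reactant end of the path in the gas phase comes to 6.3 kcal/mol at B3LYP-D3(BJ)/def2-SVP, 6.2 kcal/mol at B3LYP/def2-SVP, 7.5 kcal/mol at M06-2X/def2-TZVP and 8.4 kcal/mol at ωB97M-V/def2-TZVP.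

The reaction energies are a separate matter. The geometry's own level yields a reaction energy of 1.8 kcal/mol in electronic energy between the minima at the two ends of the path at B3LYP-D3(BJ)/def2-SVP in the gas phase. With the dispersion term left out, the calculation finds a reaction energy of 1.9 kcal/mol in electronic energy between the minima at the two ends of the path at B3LYP/def2-SVP//B3LYP-D3(BJ)/def2-SVP in the gas phase. Next comes a reaction energy of 2.3 kcal/mol in electronic energy between the minima at the two ends of the path at M06-2X/def2-TZVP//B3LYP-D3(BJ)/def2-SVP in the gas phase. The remaining level has a reaction energy of 2.0 kcal/mol in electronic energy between the minima at the two ends of the path at ωB97M-V/def2-TZVP//B3LYP-D3(BJ)/def2-SVP in the gas phase.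

Now the shifts of the barrier, in the same order of levels. As for the dispersion term, at B3LYP-D3(BJ)/def2-SVP, in electronic energy, the D3(BJ) dispersion term moves the barrier, counted from the minimum at the reactant end of the path, by 0.1 kcal/mol, which counts as about the same. Set against B3LYP-D3(BJ)/def2-SVP, M06-2X/def2-TZVP//B3LYP-D3(BJ)/def2-SVP raises the barrier, counted from the minimum at the reactant end of the path, by 1.3 kcal/mol, both in electronic energy in the gas phase. Set against B3LYP-D3(BJ)/def2-SVP, ωB97M-V/def2-TZVP//B3LYP-D3(BJ)/def2-SVP raises the barrier, counted from the minimum at the reactant end of the path, by 2.2 kcal/mol, both in electronic energy in the gas phase.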